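Which groups sit on or next to the reacting atoms? In `N[C:9](=[O:2])[CH3:11]` the methyl carbon C11 carries H11 and is bonded to the carbonyl carbon C9, which also holds O2 and an amino group. In `C=[CH:10][CH:7](N)[OH:6]` the carbon C7 bears an amino group, the hydroxyl oxygen O6 with H6, and the vinyl carbon C10.

Which bonds must change to reach `N[CH:7]=[O:6]`, `C=[CH2:10]` and `[CH2:11]=[C:9](N)[OH:2]`? C10-H11 forms and H6-O2 forms. C11-H11 breaks, O6-H6 breaks and C7-C10 breaks. As drawn, C11-C9 rises to a double bond, C9-O2 drops to a single bond, and C7-O6 rises to a double bond. The reacting atoms form a ring of eight atoms at the transition state.

What would one expect from the structures alone? The forecaster reasoned that two hydrogen transfers must happen at once. It thought the methyl hydrogen only weakly activated by the neighbouring carbonyl group, and it thought the breaking carbon-carbon bond unactivated. From these points the forecaster inferred its value for the barrier. The forecaster argued that C7-C10 could lengthen only once C10 had begun to accept H11. It therefore expected C11-H11 to be stretched and C7-C10 to show the smaller share of its change at the saddle point, so that C11-H11 would be the further along of the two.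

The RGD1 data set gives the saddle point and the energies: electronic energies at B3LYP-D3/TZVP in the gas phase, each side as the set optimised it, each molecule on its own. Ours, on the set's geometries, are the bond orders (Wiberg, IAO basis) and the IAO charges, at B3LYP-D3(BJ)/def2-SVP. The set assigned the saddle point to this reaction with a trained classifier, and it reports no path followed from it at a DFT level.

How long are the changing bonds? The optimised saddle point has 1.29 Å for C10-H11 and 1.48 Å for H6-O2 and 1.51 Å for C11-H11 and 1.05 Å for O6-H6 and 2.12 Å for C7-C10 at the transition state. On the bond from the methyl carbon to its hydrogen: the forecast of 1.38 Å for C11-H11 came out 0.13 Å too short, which counts as a hit. The forecast of 2.05 Å for C7-C10 came out 0.07 Å too short, which counts as a hit.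

How far has each bond come? By the bond orders, C11-H11 stands at 61% of its change in bond order, and C7-C10 stands at 64% of its change in bond order. For the comparison of these two bonds, the blind forecast that C11-H11 would be further along than C7-C10 at the transition state does not hold: C7-C10 and C11-H11 are about equally far along at the transition state. The new bond to the vinyl carbon can be placed beside them: C10-H11 stands at 56% of its change in bond order at the transition state.

And the hydroxyl hydrogen? Here O6-H6 stands at 28% of its change in bond order, and H6-O2 stands at 28% of its change in bond order. Set against the carbon-carbon cleavage, C7-C10 is further along than O6-H6 at the transition state.

Where does the saddle point stand between the two sides? Over all five bonds, the several forming and breaking bonds have made 47% of their change in bond order on average at the transition state, and the transition state is central.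

How high is the barrier? The calculation gives a barrier above the separate reactants that comes to 53.4 kcal/mol. As to that height, the blind forecast of 38.0 kcal/mol for the barrier came out 15.4 kcal/mol too low.

How do the two sides compare? The step has a 21.7 kcal/mol reaction energy. The way back meets a reverse barrier above the separate products that comes to 31.8 kcal/mol. A second calculation, at the more reliable ωB97M-V/def2-TZVP//B3LYP-D3(BJ)/def2-SVP and with each molecule at its lowest located minimum, gives this step a forward barrier of 63.7 kcal/mol.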